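`Fc1ccc([C@H:8]2[CH:6]=[CH:1][S:4]2)cc1>>Fc1ccc(/[CH:8]=[CH:6]/[CH:1]=[S:4])cc1`

`CO[C@@H:8]1[CH:6]=[CH:1][S:4]1>>CO/[CH:8]=[CH:6]/[CH:1]=[S:4]`

Read from left to right, both reactions drawn here are of one class: each is a four-electron ring opening of a 2H-thiete.

Both reactions share one core and one set of bond changes. Each reactant holds a four-membered ring of S4, C1, C6 and C8, in which S4 is bonded to C1 and to C8, and C1 and C6 are joined by a double bond. C8 is the one saturated ring carbon; besides its two ring bonds it carries a hydrogen and one further group. The bond that breaks in both reactions is S4-C8, and its loss opens the ring; no bond forms between atoms that are apart in the reactant. The remaining ring bonds change as drawn: C1-C6 drops to a single bond, C6-C8 rises to a double bond, and S4-C1 rises to a double bond. The one group changed is that further group, and it sits directly on C8, an atom that loses a bond in the step. In the 4-fluorophenyl member, C8 bears a benzene ring with fluorine at the para position. In the methoxy member, C8 bears the oxygen of the methoxy group. Each product is an open-chain unsaturated thioaldehyde, with the varied group at the C8 end of the chain and S4 at the other.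

The barriers are given in electronic energy, all of them at B3LYP-D3(BJ)/def2-SVP; either member's barrier starts from the reactant at its lowest located minimum; one set of geometries, from the gas phase, serves both media; a gap is called only where it is larger than 1.0 kcal/mol. In the gas phase one finds a barrier of 14.0 kcal/mol for the 4-fluorophenyl member and of 8.4 kcal/mol for the methoxy member; the methoxy member's is the lower by 5.6 kcal/mol. In a conductor-like polarizable continuum model of toluene, the 4-fluorophenyl member has a barrier of 13.1 kcal/mol and the methoxy member one of 7.1 kcal/mol; the methoxy member's is the lower by 6.0 kcal/mol. The 4-fluorophenyl member's barrier moves by -0.9 kcal/mol from the gas phase to the conductor-like model of toluene, the methoxy member's by -1.3 kcal/mol: the gap (the methoxy member's barrier less the 4-fluorophenyl member's) goes from -5.6 kcal/mol to -6.0 kcal/mol and so moves by 0.4 kcal/mol. Over 114 counted pairs, made of 91 reactions of this class, a gap moves by 0.2 kcal/mol in the median where a barrier moves by 0.6 kcal/mol (sizes alone), and by 0.5 kcal/mol or less in eight pairs of ten; of the 72 pairs whose gap is called in the gas phase, the order in the conductor-like model of toluene is the same in 69, the reverse in none and too close to call in 3; this pair is one of those counted. Turning to a further pair of the class, take the gap in the gas phase as the estimate of the gap in the conductor-like model of toluene, usually to within 0.5 kcal/mol; against a gap's 0.2 kcal/mol, a barrier's own median move is 0.6 kcal/mol: twice as much or more; these numbers are on the change of medium alone, not on how true the continuum model is. For this pair the gap's move is 0.4 kcal/mol: within the 0.5 kcal/mol that covers eight cases of ten; the order of the two holds, with the methoxy member the lower in the gas phase as in the conductor-like model of toluene.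

How often such an estimate holds was counted on some computed cases of the class; for further cases it may hold less often.

With the geometries unchanged, a better level, ωB97M-V/def2-TZVP, gives gas-phase barriers of 21.6 kcal/mol for the 4-fluorophenyl member and 13.5 kcal/mol for the methoxy member.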